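`CCO[C:4]1=[C:7](C(F)(F)F)[C@@H:5]2CC[C@H:3]1[C:6]2=[O:8]>>CCO[C:4]1=[CH:3]CC[CH:5]=[C:7]1C(F)(F)F.[C-:6]#[O+:8]`

`CCC[C:4]1=[C:7](C(F)(F)F)[C@H:5]2CC[C@@H:3]1[C:6]2=[O:8]>>CCC[C:4]1=[CH:3]CC[CH:5]=[C:7]1C(F)(F)F.[C-:6]#[O+:8]`

Each of the two reactions drawn here, read from left to right, is a cheletropic loss of carbon monoxide from a cyclic ketone to a diene.

One change separates the two structures: the group on C4 is an ethoxy group in the ethoxy member and a propyl group in the propyl member. Note for later: the ethoxy group reaches C4 through its oxygen, the propyl group through the methylene end of a three-carbon chain. The bond changes are the same for both, so I write them once.

Each reactant is a bridged bicyclic ketone. Start from the six-membered ring: C3, C4, C7, C5 and two methylene carbons. C3 and C5 are the bridgeheads, and the carbonyl carbon C6 spans them as a one-atom bridge, with O8 double-bonded to it. C7-C4 is the ring double bond, and C7 carries a trifluoromethyl group in both members.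

C5-C6 and C3-C6 break, which frees C6 and O8 as carbon monoxide. No bond forms between atoms that start apart. In the ring that remains, C5-C7 rises to a double bond, C4-C3 rises to a double bond, and C7-C4 drops to a single bond; in the departing carbon monoxide, C6-O8 rises to a triple bond.

The changed group sits next to a reacting atom: C4 is bonded directly to C3, which loses its bond to C6, and C4 keeps the same three neighbours throughout.

The products are carbon monoxide and a six-membered ring diene that holds the two methylene carbons, with the ethoxy or propyl group on C4 and the trifluoromethyl group on C7.

Two barriers that lie 1.0 kcal/mol or less apart count as too close to call; one set of geometries, from the gas phase, serves both media; electronic energy and the level B3LYP-D3(BJ)/def2-SVP apply to every barrier here; either member's barrier starts from the reactant at its lowest located minimum.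

In the gas phase the calculation gives 35.9 kcal/mol for the ethoxy member and 35.7 kcal/mol for the propyl member; at 0.2 kcal/mol apart the two are too close to call.

In a conductor-like polarizable continuum model of acetonitrile the barrier is 36.1 kcal/mol for the ethoxy member and 37.5 kcal/mol for the propyl member: the two lie 1.4 kcal/mol apart, and the ethoxy member has the lower barrier.

Set against the gas phase, the conductor-like model of acetonitrile moves the ethoxy member's barrier by +0.2 kcal/mol and the propyl member's by +1.8 kcal/mol; the gap between the two, counted as the propyl member's barrier less the ethoxy member's, changes from -0.2 kcal/mol to +1.4 kcal/mol, by 1.6 kcal/mol.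

Across 320 counted pairs of 264 reactions in this class, 2.0 kcal/mol is the median size of a barrier's move and 0.3 kcal/mol that of a gap's; eight of ten gaps move by 0.6 kcal/mol or less; the order that is called in the gas phase, in 131 pairs, stands in the conductor-like model of acetonitrile in 116, is turned round in none and is too close to call in 15; this pair is among those counted.

With a further pair of the class in view, carry the gap over from the gas phase to the conductor-like model of acetonitrile unchanged and allow 0.6 kcal/mol, which covers eight cases of ten; against a gap's 0.3 kcal/mol, a barrier's own median move is 2.0 kcal/mol: twice as much or more; how true the continuum model is lies outside these numbers.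

For this pair the gap's move is 1.6 kcal/mol: beyond the 0.6 kcal/mol that covers eight cases of ten; too close to call in the gas phase, the pair's order is called in the conductor-like model of acetonitrile: the ethoxy member has the lower barrier.

How often such an estimate holds was counted on some computed cases of the class; for further cases it may hold less often.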